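In `C[CH:3]=[N+:5]=[N-:1].c1cc(C[C:2]#[CH:4])co1>>C[C@@H:3]1[N:5]=[N:1][C:2](Cc2ccoc2)=[CH:4]1`, two bonds have to be made, C3-C4 and N1-C2, and these close a ring of five atoms; in the same step C3-N5 drops to a single bond and C4-C2 drops to a double bond. One molecule is diazoethane, an open chain of C3, N5 and N1 in which N5, the central atom, carries a formal positive charge and N1, the terminal atom, a formal negative charge. C3, the carbon end of that chain, bears a methyl group and one hydrogen. The other molecule is a terminal alkyne, with a triple bond between C2 and C4, and C4 bears a hydrogen. C2 bears a methylene group, and this methylene group links it to a furan ring at a ring carbon that is not bonded to the ring oxygen. In the product N5 and N1 are formally uncharged, and C3 is the one saturated carbon of the new ring, with C4 and C2 as the two ends of its carbon-carbon double bond. For this reaction's class there is a card (the numbers of one class's reactions, counted together), made from 31 reactions that we computed ourselves; as drawn, each is a 1,3-dipolar cycloaddition of a diazo compound to an alkyne; these reactions all pair a diazo compound with a terminal alkyne; the card takes, of each reaction, the path that bonds the substituted carbon of the alkyne to the nitrogen end of the dipole. The setting: electronic energy, ωB97M-V/def2-TZVP//B3LYP-D3(BJ)/def2-SVP, the gas phase; a barrier is measured from the separated molecules. The card's barriers have a median of 15.5 kcal/mol; eight of ten lie between 10.4 kcal/mol and 18.7 kcal/mol. For a member left out, the estimate by the others' median lies 2.5 kcal/mol from its calculated barrier on the mean; it comes within two kcal/mol for 55% of the members. The estimate for this reaction is 15.6 kcal/mol: the median of the members beside it. This reaction's barrier from the calculation itself is 14.1 kcal/mol. Of the card's barriers eight in ten fill a range, and this one lies inside it. At 1.5 kcal/mol too high, the estimate's miss is smaller than the card's mean error of 2.5 kcal/mol. At the saddle point, the card has C3-C4 between 2.17 Å and 2.25 Å in eight of ten reactions and estimates 2.22 Å; calculated: 2.25 Å; the card has N1-C2 between 2.26 Å and 2.41 Å in eight of ten reactions and estimates 2.34 Å; calculated: 2.38 Å.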